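Look at what sits around the reacting carbons in the reactant, `N/[CH:8]=[C:2](/N)[C:5](=O)[C:3](=O)O`. C8 is the outer alkene carbon and carries a hydrogen and an amino group. C2, its alkene partner, carries the second amino group and is bonded to the ketone carbon C5. C5 in turn is bonded to C3, the carbon of the carboxylic acid group. The four carbons C8, C2, C5 and C3 make a chain, and at the transition state they make a ring of four atoms.

Both channels change the same bonds. C3-C8 forms and C3-C5 breaks. In the drawn structures C5-C2 rises to a double bond and C2-C8 drops to a single bond. C5 is a ketene carbon in the product, and C8 has four different neighbours there. Written out, channel 1 is `N/[CH:8]=[C:2](/N)[C:5](=O)[C:3](=O)O>>N[C@H:8]([C:3](=O)O)[C:2](N)=[C:5]=O`. Its product, `N[C:2](=[C:5]=O)[C@H:8](N)[C:3](=O)O`, is drawn with a definite handedness at C8. The product of channel 2, `NC(=C=O)C(N)C(=O)O`, is drawn with that centre left open. That is the only difference in the drawings. The two channels are one and the same reaction, which gives both enantiomers, and any gap between their numbers comes only from the shapes of the structures computed, not from the hand or stereo mark drawn.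

What would one make of this without any numbers? The forecaster reasoned that the reactant has no handedness of its own and that the two sides of C8 should be mirror images. It reasoned that the push from the two amino groups and the pull of the acid group should act alike whichever side C3 arrives from. The forecaster concluded that the two transition states would be identical or mirror images, so that any gap between the barriers should come only from small twists of the amino or acid groups in the separate optimisations.

Before any energy, a word on conventions: unless something else is named, an energy here is an electronic energy at B3LYP-D3/TZVP in the gas phase, and a barrier is counted from the reactant as the data set optimised it on its own. The energies are the RGD1 data set's own, at B3LYP-D3/TZVP; the set assigned each saddle point to its reaction with a trained classifier and reports no path followed from any of them at a DFT level; bond orders and charges are ours, at B3LYP-D3(BJ)/def2-SVP on the data set's geometries. For what follows on bonds and charges, the bond orders are of Wiberg's kind, in the IAO basis and the charges are IAO charges, at B3LYP-D3(BJ)/def2-SVP on the data set's geometries.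

Now the two saddle points side by side. On their position, the transition state is central in both channels. On the bonds and atoms of the four-membered ring, the two channels are about the same in the share of its change in bond order that C3-C8 has made, the share of its change in bond order that C3-C5 has made, the charge on C3, the charge on C5 and the charge on C8, all at the transition state.

The product side comes next, where the calculation gives a reaction energy of 19.0 kcal/mol in electronic energy at B3LYP-D3/TZVP in the gas phase (between the molecules of the two sides, each as the data set optimised it on its own) on channel 1. For the same product, drawn without the stereo mark, it gives a reaction energy of 19.0 kcal/mol in electronic energy at B3LYP-D3/TZVP in the gas phase (between the molecules of the two sides, each as the data set optimised it on its own) on channel 2. Set side by side, the reaction energy in electronic energy at B3LYP-D3/TZVP in the gas phase (between the molecules of the two sides, each as the data set optimised it on its own) on channel 1, 19.0 kcal/mol, and that on channel 2, 19.0 kcal/mol, are about the same.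

That leaves the height of the two saddle points. On the two barriers: the blind forecast that the two barriers would come out about the same holds: the barrier in electronic energy at B3LYP-D3/TZVP in the gas phase (above the reactant as the data set optimised it on its own) on channel 1, 60.5 kcal/mol, and that on channel 2, 60.2 kcal/mol, are about the same. For the gap, the calculation says that the barrier in electronic energy at B3LYP-D3/TZVP in the gas phase (above the reactant as the data set optimised it on its own) of channel 2 and that of channel 1 lie 0.3 kcal/mol apart, which counts as about the same. Since channel 2 and channel 1 are the same reaction, there is no winner to name.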